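Reading the drawing, one molecule has a hydroxyl group and a hydrogen on its carbon and a hydrogen on its nitrogen, and the other has an oxygen and two hydrogens on its carbon: `[H]/[N:2]=[CH:6]\O.O=[CH2:3]>>O=[CH:3][NH:2][CH2:6]O`. A class here gathers steps in which the same bonds change; in this step a carbon-hydrogen bond forms, a carbon-nitrogen bond forms, a carbon-hydrogen bond breaks and a carbon-nitrogen double bond becomes a single bond; its fellow members are steps that start from two molecules, from a public data set, recomputed here. The class takes in which changing bonds share an atom and leaves out all else in a structure; in size the members go up to 9 non-hydrogen atoms.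

The molecule with the nitrogen is formimidic acid, with a double bond between C6 and N2 and the hydroxyl group on C6. The other is formaldehyde: C3 carries the carbonyl oxygen and two hydrogens, one of them H3. N2 bears one hydrogen, and C6 bears one hydrogen beside its hydroxyl group. Two bonds form and one breaks. N2-C3 forms, joining the nitrogen of one molecule to the carbonyl carbon of the other. C3-H3 breaks, and C6-H3 forms on the carbon that holds the hydroxyl group. C6-N2 drops to a single bond. At the saddle point the reacting atoms C6, N2, C3 and H3 form a ring of four atoms. The product is a formamide: N2 now carries the formyl carbon C3 and a hydroxymethyl carbon C6, and H3 is the new hydrogen on C6.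

Counted from the separated molecules: electronic energies, gas phase, geometries from B3LYP-D3(BJ)/def2-SVP throughout. 41.6 kcal/mol at B3LYP-D3(BJ)/def2-SVP, 46.9 kcal/mol at ωB97M-V/def2-TZVP: this step's barrier moves by +5.3 kcal/mol between the two. Among the 32 steps of its class computed alike the median move is +4.4 kcal/mol; between +3.1 kcal/mol and +6.6 kcal/mol lie eight of ten: this step lies inside that span. For a next step of this class computed alike: add the class's median to the barrier at B3LYP-D3(BJ)/def2-SVP and allow for 2.2 kcal/mol: in eight of ten or more of these steps the sum lay that near the barrier at ωB97M-V/def2-TZVP. Left as it stands, this step's 41.6 kcal/mol at B3LYP-D3(BJ)/def2-SVP lies 5.3 kcal/mol from its barrier at ωB97M-V/def2-TZVP; adding the median gives 46.0 kcal/mol and leaves 0.9 kcal/mol: within the allowance. This step belongs to the 32 steps counted.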